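The aromatic ring keeps its methoxy group and its side chain, with the secondary alcohol and the dimethylamino end, on both sides of this step, and the fused six-membered ring keeps its ring oxygen and its methyl group. The metal also keeps its ring of five methyl-bearing carbons. Here is the step:

`COc1cc2c(cc1OC[C@@H](O)CN(C)C)[C:6](=[O:7])[C@@H](C)OC2.[IrH+:1]<-1<-2<-3<-4<-5(<-[c]6(C)[c-]1(C)[c]4([c]2([c]36C)C)C)[O:2]CC[NH:5]5C>>COc1cc2c(cc1OC[C@@H](O)CN(C)C)[C@H:6]([OH:7])[C@@H](C)OC2.[Ir+:1]1<-2<-3<-4<-5([O:2]CC[N:5]1C)<-[c]1([c]2(C)[c]3([c]4([c-]15C)C)C)C`

The step is the reduction of a carbonyl group by an iridium hydride and the amine bound beside it. Arrows in the drawing mark atoms through which ligands lend electrons to the metal, and neighbouring carbons with arrows are held side-on as one unit. Both energies and geometries are those of a neural network potential named OrbMol v2. At the start Ir1 carries pentamethylcyclopentadienyl and an amino alkoxide. O2 and N5 are joined through a chain of two carbons, and together with Ir1 they make a five-membered ring. N5 holds a methyl group and H5, and Ir1 holds H1. On the partner, C6 sits in the fused ring between the aromatic ring and the carbon with the methyl group, and it carries O7. The whole is neutral, as the charges drawn on the metal and on its ring cancel. The two drawn molecules make up a single complex at the start and at the end. As the drawing has it, C6-H1 and O7-H5 form while Ir1-H1 and N5-H5 break. C6 ends as a new stereocentre, an alcohol carbon in the fused ring.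

The drawing leaves several things open. How far has H1 gone from Ir1 toward C6 at the top of the path? Where is H5 by then? How does the five-membered ring around Ir1 respond? What does the crossing cost, and does the step end above or below its start?

Take the shape first. Ir1-H1 is 1.60 Å in the reactant form and 2.00 Å in the transition state. N5-H5 is 1.02 Å in the reactant form and 1.15 Å in the transition structure. At the transition state C6-H1 is 1.20 Å, in the product form 1.10 Å. O7-C6 runs from 1.22 Å through 1.33 Å at the saddle point to 1.41 Å. At the saddle point the hydride lies nearer to carbon than to the metal but still bridges both, and the proton is on the move. The saddle-point length of O7-H5 is left out, as the method fixes it less well. In the product form O7-H5 stands at 0.98 Å. Two angles describe the travelling hydrogens. The angle Ir1-H1-C6 measures 152° in the transition state, and the angle N5-H5-O7 is 171° at the saddle point. The five-membered ring around Ir1 takes part as well. Ir1-N5 is 2.16 Å in the reactant form, 2.10 Å at the transition state and 1.97 Å in the product form. At the transition state Ir1-O2 is 2.00 Å; it is 2.06 Å in the reactant form and 1.96 Å in the product form.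

OrbMol v2 approximates ωB97M-V/def2-TZVPD; a small network trained at that level on similar steps corrected its electronic energies. Now the energies. Barriers are counted from the first minimum, in gas-phase electronic energy. The path crosses a 16.3 kcal/mol barrier. The barrier is counted from a single arrangement and conformer of the partners, and a lower one is not ruled out. The step ends 1.9 kcal/mol above its start. The product form faces a barrier that comes to 14.4 kcal/mol for the way back. Zero-point energy is left out of the electronic energies. Only this one step of the cycle was computed.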